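Which bonds break in this step, what stands on the product side, and what sits at the reacting atoms?

In `C[Si](C)(C)[C:7]1=[CH:10][C@@:1]2(C)[N:6]=[N:11][C@@H:8]1[N:2]=[N:9]2>>C[Si](C)(C)[c:7]1[cH:8][n:11][n:6][c:1](C)[cH:10]1.[N:2]#[N:9]`, a methyl group sits on the bridgehead C1 and a hydrogen on the other bridgehead C8, while C7, bonded to C8, bears the trimethylsilyl group and C10, bonded to C1, bears a hydrogen.

As drawn, from left to right, this step is a retro-Diels-Alder loss of dinitrogen from the bicyclic adduct of an azine and an alkyne.

The reactant is a bicyclic molecule whose bridgeheads C1 and C8 are linked by three bridges of two atoms each: C10 and C7, N6 and N11, N9 and N2. Each bridge is drawn with a double bond. Two bonds break: C1-N9 and N2-C8. The bridge of N9 and N2 becomes dinitrogen, `[N:2]#[N:9]`, and N9-N2, drawn double in the reactant, is drawn triple in that molecule. The other product, `C[c:1]1[cH:10][c:7]([Si](C)(C)C)[cH:8][n:11][n:6]1`, is a pyridazine, whose six-membered ring holds C1, C10, C7, C8, N11 and N6. C1-N6, C1-C10, C8-N11 and C8-C7, each drawn single in the reactant, gain double-bond character in that ring. N11-N6, drawn double in the reactant, is a ring bond of the pyridazine. No bond on the product side joins two atoms that were unbonded in the reactant.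

One set of geometries, optimised at B3LYP-D3(BJ)/def2-SVP, serves both levels; the energies are electronic, in the gas phase; reaction energies are differences between the separate, relaxed molecules of the two sides.

From B3LYP-D3(BJ)/def2-SVP to B3LYP-D3(BJ)/def2-TZVP this step's reaction energy goes from -56.2 kcal/mol to -60.0 kcal/mol: the reaction energy shifts by -3.8 kcal/mol.

Over 44 counted steps of this class, shifts run from -4.5 kcal/mol to -4.0 kcal/mol in eight cases of ten, with a median of -4.2 kcal/mol; this step is among those counted and lies over that span.

With a further step of this class in hand, take 4.2 kcal/mol off the value at B3LYP-D3(BJ)/def2-SVP, and the result estimates its reaction energy at B3LYP-D3(BJ)/def2-TZVP, give or take 0.3 kcal/mol, as far as that span reaches from the median; that margin is on the change of level alone.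

Applied to this step, the rule turns -56.2 kcal/mol into -60.4 kcal/mol (less 4.2 kcal/mol); at B3LYP-D3(BJ)/def2-TZVP the calculation gives -60.0 kcal/mol, a gap of 0.4 kcal/mol, outside the margin.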